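The bonds to make and to change can be read from the labels of `C[C:8](C)=[C:4]=O.CC(C(C)C)=[C:5]=[O:2]>>C/C(C(C)C)=[C:5]1\[C:8](C)(C)[C:4](=O)[O:2]1`: C8-C5 forms, C4-O2 forms, C8-C4 drops to a single bond, and C5-O2 drops to a single bond. The step drawn here, read from left to right, is a [2+2] cycloaddition of two ketenes to a 4-alkylidene beta-lactone (the diketene type). One partner, `C[C:8](C)=[C:4]=O`, is dimethylketene. Its C8 carries two methyl groups and is double-bonded to C4, and C4 is double-bonded in turn to an oxygen atom that bears no label. The other partner, `CC(=[C:5]=[O:2])C(C)C`, is a ketene as well. Its C5 is double-bonded to O2 on one side and, on the other, to a carbon that carries a methyl group and an isopropyl group. Dimethylketene reacts through its carbon-carbon double bond, C8-C4, and the other ketene reacts through its carbon-oxygen double bond, C5-O2. The carbon-oxygen double bond at C4 stands on both sides of the drawing, and so does the carbon-carbon double bond at C5. What is new in `C/C(=[C:5]1/[O:2][C:4](=O)[C:8]1(C)C)C(C)C` is a four-membered ring of C5, C8, C4 and O2. In that ring C8 is a quaternary carbon bearing its two methyl groups, C4 is the carbonyl carbon of the lactone, and O2 is the ring oxygen joining C4 to C5. C5 bears the exocyclic double bond, drawn with the methyl group on the side of C8 and the isopropyl group on the side of O2. Counted from the separated molecules: electronic energies, gas phase, geometries from B3LYP-D3(BJ)/def2-SVP throughout. +2.8 kcal/mol: by so much this step's barrier moves from B3LYP-D3(BJ)/def2-SVP, 21.8 kcal/mol, to B3LYP-D3(BJ)/def2-TZVP, 24.6 kcal/mol. The class's own record, 266 steps computed alike: a median move of +2.5 kcal/mol, eight of ten from +1.2 kcal/mol to +3.4 kcal/mol: this step lies inside that span. In eight of ten or more of these steps the class's median, added to the barrier at B3LYP-D3(BJ)/def2-SVP, gave the barrier at B3LYP-D3(BJ)/def2-TZVP to within 1.3 kcal/mol: on a next step of the class computed alike allow for that much. This step's own sum, 24.3 kcal/mol, misses its barrier at B3LYP-D3(BJ)/def2-TZVP by 0.3 kcal/mol: within the allowance.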